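`C[C:1]#[N+:10][CH-:6][C:4](CC#N)=[C:8](C)[CH3:5]`

The bonds to be made and broken here are H5-C1 and H5-C5, in the reaction `C[C:1]#[N+:10][CH-:6][C:4](CC#N)=[C:8](C)[CH3:5]>>C/[CH:1]=[N:10]/[CH:6]=[C:4](/CC#N)[C:8](C)=[CH2:5]`. The step drawn here, read from left to right, is a [1,6] shift of hydrogen from a methyl group, cis to the dipole on the far carbon of the vinyl group, to the nitrile carbon of a C-vinyl nitrile ylide, giving a 2-azatriene. In the reactant, C1 is the nitrile carbon: it carries a methyl group and a triple bond to N10, which bears the formal positive charge. N10 is joined to C6, a carbon with one hydrogen and the formal negative charge. C6 is bonded to C4, which carries a cyanomethyl group and a double bond to C8. C8 holds two methyl groups, and C5, bearing H5, is one of them. H5 passes from C5 to C1: H5-C5 breaks and H5-C1 forms. In the product, C1 has a methyl group, the former H5 and a double bond to N10, and the structure carries no formal charges. C5 becomes a methylene end, and C5-C8 rises to a double bond. C8-C4 drops to a single bond, and C4-C6 rises to a double bond.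

Every barrier is taken from the reactant at its lowest located minimum; barriers are told in electronic energy, at B3LYP-D3(BJ)/def2-SVP; the geometries are those optimised in the gas phase, and a solvent model enters by single-point energies on them. This step's barrier stands at 13.1 kcal/mol in the gas phase and at 13.0 kcal/mol in a conductor-like polarizable continuum model of toluene; that makes a shift of -0.1 kcal/mol. Taking the 166 counted steps of the class together, the median of the shifts is +0.6 kcal/mol, and +0.4 kcal/mol to +0.8 kcal/mol is the span of eight in ten; this step does not belong to those counted and lies below that span. If a further step of this class is in question, add 0.6 kcal/mol to the value in the gas phase, and the result estimates that step's barrier in the conductor-like model of toluene; that estimate has a margin of 0.2 kcal/mol, the farthest that the span runs from its median; such a margin leaves the continuum model's own error aside. Carried out on this step, the rule gives 13.1 kcal/mol plus 0.6 kcal/mol, that is 13.7 kcal/mol; computed in the conductor-like model of toluene, the barrier is 13.0 kcal/mol, and that leaves 0.7 kcal/mol, outside the margin; had nothing been added, only 0.1 kcal/mol would lie between the two: this step is served better without the rule.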